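`C/[N:3]=[CH:1]/[CH:5]=[CH:4]\[O:7][C:6](=O)C1CCC1`

Bond N3-C6 has to be made and bond O7-C6 has to be broken in `C/[N:3]=[CH:1]/[CH:5]=[CH:4]\[O:7][C:6](=O)C1CCC1>>C[N:3](/[CH:1]=[CH:5]\[CH:4]=[O:7])[C:6](=O)C1CCC1`. The step drawn here, read from left to right, is a 1,5-shift of an acyl group from oxygen to nitrogen. The reactant is an enol ester that also carries an imine. Its chain runs from N3 through C1, C5 and C4 to O7, with double bonds at N3-C1 and C5-C4, and C1 and O7 are drawn cis across C5-C4. N3 bears a methyl group, and C1, C5 and C4 each bear one hydrogen. O7 is bonded to C4 and to the acyl carbon C6. C6 bears a carbonyl oxygen and a cyclobutyl group. The ring of that group holds four carbons. The product is both an amide and an aldehyde: N3 is bonded to the methyl group, C1 and C6, and O7 is the aldehyde oxygen on C4. Along the chain, N3-C1 drops to a single bond, C1-C5 rises to a double bond, C5-C4 drops to a single bond and C4-O7 rises to a double bond. In the product, N3 and C4 are drawn cis across C1-C5. No structure was relaxed in a solvent model: each such model acts on the gas-phase geometries as they are; the zero of every barrier is the reactant at its lowest located minimum; barriers are told in electronic energy, at B3LYP-D3(BJ)/def2-SVP. The barrier of this step is 11.3 kcal/mol in the gas phase, 9.2 kcal/mol in a conductor-like polarizable continuum model of acetonitrile: the change of medium shifts the barrier by -2.1 kcal/mol. Looking at all 155 counted steps of this class, the same change of medium shifts the barrier by -1.8 kcal/mol in the median, and by -2.9 kcal/mol to -0.5 kcal/mol in eight of ten; this step belongs to those counted and lies within that span. For a further step that belongs to this class, the class's rule gives that step's barrier in the conductor-like model of acetonitrile as the one in the gas phase less 1.8 kcal/mol, in most cases within 1.3 kcal/mol, the farthest that the span runs from its median; the margin tells how well the one medium's barrier can stand in for the other's, nothing on the continuum model's accuracy; the margin of this class is larger than half of its median shift (1.3 kcal/mol against 1.8 kcal/mol): in eight of ten counted steps the barrier shifts the same way, by -2.9 kcal/mol at one end and -0.5 kcal/mol at the other. For the step at hand, 11.3 kcal/mol less 1.8 kcal/mol gives 9.5 kcal/mol, while the conductor-like model of acetonitrile gives 9.2 kcal/mol, a distance of 0.3 kcal/mol, inside the margin; with nothing taken off the gap would be 2.1 kcal/mol.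

How often such an estimate holds was counted on some computed cases of the class; for further cases it may hold less often.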